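`CC[CH:6]=[C:8]=O.CC(C)(C)[CH:3]=[C:1]=O`

Which bonds have to be made and which have to lose order among C6, C8, C3 and C1 in `CC[CH:6]=[C:8]=O.CC(C)(C)[CH:3]=[C:1]=O>>CC[C@H:6]1[C:8](=O)[C@H:3](C(C)(C)C)[C:1]1=O`, and what is the barrier of this step? As drawn, from left to right, this step is a [2+2] cycloaddition of two ketenes to a cyclobutane-1,3-dione. Two bonds have to be made, C6-C1 and C8-C3, and each joins a carbon of one molecule to a carbon of the other. Nothing drawn breaks outright: C6-C8 drops to a single bond, and C3-C1 drops to a single bond. The molecule `CC[CH:6]=[C:8]=O` is ethylketene. Its C6 bears a hydrogen and an ethyl group and is double-bonded to C8, and C8 carries a carbon-oxygen double bond as well. The molecule `CC(C)(C)[CH:3]=[C:1]=O` is tert-butylketene, built in the same way. Its C3 bears a hydrogen and a tert-butyl group and is double-bonded to C1, and C1 carries the carbon-oxygen double bond. Each reactant therefore brings one substituted carbon and one carbonyl carbon to the step. Both new bonds pair unlike ends: C6, the substituted carbon of ethylketene, bonds to C1, the carbonyl carbon of tert-butylketene, while C8, the carbonyl carbon of ethylketene, bonds to C3, the substituted carbon of tert-butylketene. New in `CC[C@H:6]1[C:8](=O)[C@H:3](C(C)(C)C)[C:1]1=O` is a four-membered carbon ring in the sequence C6, C8, C3, C1. C8 and C1 stand opposite each other as its two ketone carbons, and C6 and C3 stand opposite each other as drawn stereocentres, C6 with its ethyl group and hydrogen, C3 with its tert-butyl group and hydrogen. On geometries from B3LYP-D3(BJ)/def2-SVP throughout: electronic energies in the gas phase, with barriers from the separated molecules. Between M06-2X/def2-TZVP and ωB97M-V/def2-TZVP this step's barrier moves by -1.3 kcal/mol: from 19.3 kcal/mol to 18.0 kcal/mol. For that change the class's median is -0.4 kcal/mol over 99 steps computed alike; eight of ten lie between -1.3 kcal/mol and +0.2 kcal/mol; this step lies at the lower edge of that span. A small median move, -0.4 kcal/mol: what counts on a next step of this class computed alike is the allowance, 0.9 kcal/mol around the barrier at M06-2X/def2-TZVP with the median added: it held in eight of ten or more of these steps. This step's own sum, 18.9 kcal/mol, misses its barrier at ωB97M-V/def2-TZVP by 0.9 kcal/mol: within the allowance; with nothing added the two barriers lie 1.3 kcal/mol apart; this step is one of the 99 steps counted.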